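Trust nothing that the drawing does not show, and read the drawing itself with care. The step as drawn runs `CCOC(=O)C[C:6]#[CH:2].C1CO[BH:5]O1>>CCOC(=O)C/[CH:6]=[CH:2]/[B:5]1OCCO1`. On the left stands `CCOC(=O)C[C:6]#[CH:2]`. There C2 is the terminal carbon of the triple bond and carries one hydrogen; C6 is the inner carbon of that triple bond, and a methylene group joins it to the ester group. The partner is `[BH:5]1OCCO1`, a five-membered ring. Its boron atom, B5, stands between two oxygen atoms and carries H5, the one atom on B5 outside the ring. On the right stands `CCOC(=O)C/[CH:6]=[CH:2]/[B:5]1OCCO1`, where C2 bears the boron ring, C6 bears the former H5, and C2 and C6 are joined by a double bond. The ester group and the methylene group stand as drawn on both sides, and the ring on boron stays intact. As drawn, from left to right, this step is a hydroboration of an alkyne by a free monomeric borane, boron and hydrogen adding to one side over four centres.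

Two bonds form and one breaks: C2-B5 forms, C6-H5 forms, B5-H5 breaks. The drawing leaves three matters open: where the transition state lies on the path, how high it stands, and how far these bonds have changed there. Those are the matters to press.

The terms come next, so that no figure floats free of its meaning: the level is B3LYP-D3(BJ)/def2-SVP in the gas phase, the energies are given in electronic energy and a barrier is counted from the complex of the two partners, unless something else is named. By bond order is meant the Wiberg bond order in the IAO basis.

In the calculation, where do C2, B5, C6 and H5 stand partway along the stretch? 26% of the way along the stretch of the path in which the bonds change, the electronic energy at B3LYP-D3(BJ)/def2-SVP in the gas phase lies 30.5 kcal/mol above the complex of the two partners; C2-B5 measures 1.99 Å (bond order 0.31), C6-H5 measures 2.10 Å (0.01), B5-H5 measures 1.22 Å (0.87).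

The saddle point comes under scrutiny now, with the same three bonds, C2-B5, C6-H5 and B5-H5, in view. Where does the transition state lie? The transition state is reached at 45% of the stretch of the path in which the bonds change. How high does it stand? The calculation finds a barrier that comes to 39.4 kcal/mol in electronic energy above the complex of the two partners at B3LYP-D3(BJ)/def2-SVP in the gas phase, and beside it a barrier that comes to 39.4 kcal/mol in electronic energy above the complex of the two partners at ωB97M-V/def2-TZVP//B3LYP-D3(BJ)/def2-SVP in the gas phase. How far have the three bonds moved at that point? The three forming and breaking bonds have made 35% of their change in bond order at the transition state, on average: by that measure (under 40% early, over 60% late) it is early; where it lies on the way, in per cent of the stretch, is another measure. The path has a single stage.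

Attention turns to H5, which starts on B5 and is drawn on C6. What remains of B5-H5 where the stretch runs out, and what has become of C6-H5? 100% of the way along the stretch of the path in which the bonds change, the electronic energy at B3LYP-D3(BJ)/def2-SVP in the gas phase lies 9.1 kcal/mol below the complex of the two partners; C2-B5 measures 1.53 Å (bond order 0.96), C6-H5 measures 1.11 Å (0.88), B5-H5 measures 1.97 Å (0.04). The path goes on beyond the point at 100% of that stretch: the energy there is still 35.6 kcal/mol above the minimum at the product end of the path. For the step as a whole, the calculation puts a reaction energy that comes to -44.7 kcal/mol in electronic energy between the minima at the two ends of the path at B3LYP-D3(BJ)/def2-SVP in the gas phase.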